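`c1ccc([N+:9](=[CH2:5])[O-:2])cc1.C1[CH:1]=[CH:4]1>>c1ccc([N:9]2[CH2:5][C@@H:1]3C[C@@H:4]3[O:2]2)cc1`

`CC[N+:9](=[CH2:5])[O-:2].C1[CH:1]=[CH:4]1>>CC[N:9]1[CH2:5][C@H:1]2C[C@H:4]2[O:2]1`

One class holds both reactions shown: taken from left to right as drawn, either one is a 1,3-dipolar cycloaddition of a nitrone to an alkene.

Both reactions start from the same alkene, cyclopropene, with C1 and C4 as its double-bonded carbons and a methylene group closing its three-membered ring. Both also use the same nitrone core, in which C5 is a methylene end double-bonded to N9 and O2 sits on N9. The left-hand side of each reaction holds two separate molecules, the nitrone and cyclopropene. The right-hand side holds one molecule with two fused rings. It has two bonds that the left-hand side lacks: C5-C1 and O2-C4. C5-N9 drops to a single bond, and C1-C4 drops to a single bond. The formal plus charge on N9 and the formal minus charge on O2 are gone. The new five-membered ring runs through N9, C5, C1, C4 and O2, and it shares C1-C4 with the three-membered ring. The one group changed is the substituent on N9: a phenyl group in the phenyl member, an ethyl group in the ethyl member. On both sides of each reaction this group sits on N9, itself one of the atoms whose bonds change.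

Lower means further towards the negative; at 1.0 kcal/mol or less apart, two reaction energies are too close to call; in the solvent model no structure is relaxed again: reactants and products stand as optimised in the gas phase; the reaction energies compared are electronic ones, from the single level B3LYP-D3(BJ)/def2-SVP; one definition serves both members: right-hand side less left-hand side, taken between the separate, relaxed molecules of the two sides.

For the reaction energy in the gas phase the calculation returns -61.4 kcal/mol for the phenyl member and -56.1 kcal/mol for the ethyl member; the difference comes to 5.3 kcal/mol, and the lower value belongs to the phenyl member.

The reaction energies in a conductor-like polarizable continuum model of acetonitrile are -58.5 kcal/mol (the phenyl member) and -52.2 kcal/mol (the ethyl member): the phenyl member is lower in reaction energy by 6.3 kcal/mol.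

The difference, the ethyl member's reaction energy less the phenyl member's, is what a formal exchange would cost or give: the ethyl member's reaction forwards together with the phenyl member's backwards.

The shifts from the gas phase to the conductor-like model of acetonitrile are +2.9 kcal/mol (the phenyl member) and +3.9 kcal/mol (the ethyl member); with its sign, the difference is +5.3 kcal/mol before and +6.3 kcal/mol after the change, 1.0 kcal/mol apart.

For this class the count runs over 286 pairs, which draw on 353 reactions: by size, reaction energies shift by 3.9 kcal/mol in the median and differences change by 0.7 kcal/mol; eight in ten differences change by no more than 1.4 kcal/mol; for the 195 pairs that can be ranked in the gas phase, the ranking in the conductor-like model of acetonitrile is the same in 161, reversed in none and too close to call in 34; this pair is part of that count.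

For a pair of the class that was not counted, estimate the difference in the conductor-like model of acetonitrile by the one in the gas phase; eight times out of ten the two lie within 1.4 kcal/mol; the ranking is kept in 161 of 195 ranked pairs; one reaction energy alone shifts by 3.9 kcal/mol in the median, at least double the 0.7 kcal/mol of a difference; what is measured is the change of medium, not the error of the continuum model.

This pair's own difference changes by 1.0 kcal/mol between the two settings, within the rule's 1.4 kcal/mol; the ranking is the same both times: the phenyl member lies lower in the gas phase and in the conductor-like model of acetonitrile.

How often such an estimate holds was counted on some computed cases of the class; for further cases it may hold less often.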